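Notes to self on the two ways round for this cycloaddition. What the paths share comes before anything else. Both start from `[CH:5]#[N+:2][CH2-:4]` and `C/[CH:9]=[CH:8]/[N+](=O)[O-]`. The three-atom partner is C5, N2, C4, with a formal positive charge on N2 and a formal negative charge on the methylene carbon C4. The alkene partner is C9 and C8: C9 carries the methyl group, C8 carries the nitro group. In each case the two carbon ends of the three-atom unit join the two alkene carbons, and a five-membered ring with one nitrogen results. In both products C8-C9 drops to a single bond, and the drawn triple bond between C5 and N2 is left as a double bond.

Now the fork. It is purely a matter of which end meets which. On path 2 the new bonds are C5-C8 and C4-C9, giving `C[C@@H:9]1[CH2:4][N:2]=[CH:5][C@H:8]1[N+](=O)[O-]`: the methylene end lands on the methyl-bearing carbon. On path 1 the new bonds are C5-C9 and C4-C8, giving `C[C@H]1C=NC[C@@H]1[N+](=O)[O-]`: the methylene end lands on the nitro-bearing carbon. Open questions for myself: how long are the forming bonds at each saddle point, how far has each come, how high is each barrier, and how do the two product sides compare in energy?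

Path 2, geometry. The optimised saddle point has 2.48 Å for C5-C8 and 2.37 Å for C4-C9 at the transition state of path 2. For anything on bond progress, the bond orders are of Wiberg's kind, in the IAO basis, at B3LYP-D3(BJ)/def2-SVP. On that measure, C5-C8 stands at 19% of its change in bond order at the transition state of path 2, and C4-C9 stands at 27% of its change in bond order.

Path 1, geometry. Here the saddle point shows 2.25 Å for C5-C9 and 2.75 Å for C4-C8 at the transition state of path 1. In bond-order terms, C5-C9 stands at 29% of its change in bond order, and C4-C8 stands at 14% of its change in bond order.

Where do these saddle points sit along the way from reactants to ring? In the calculation, the transition state is early in both paths.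

Energies next, and the convention needs writing down once: barriers are counted from the separated molecules; unless something else is named they are given in electronic energy, in the gas phase, at ωB97M-V/def2-TZVP//B3LYP-D3(BJ)/def2-SVP. How do the barriers compare from that common zero? The computed answer is that going from path 2 to path 1 lowers the barrier in electronic energy above the separated molecules at ωB97M-V/def2-TZVP//B3LYP-D3(BJ)/def2-SVP in the gas phase by 2.4 kcal/mol, from 3.0 kcal/mol to 0.6 kcal/mol. As for the verdict, path 1 is favoured over path 2, of the paths computed.

What about the product sides? For the two rings, the reaction energy in electronic energy between the separate, relaxed molecules of the two sides at ωB97M-V/def2-TZVP//B3LYP-D3(BJ)/def2-SVP in the gas phase on path 1, -75.8 kcal/mol, is lower than that on path 2, -74.4 kcal/mol.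

Last thing to keep on file is the same barrier comparison with the energies taken straight from the geometry optimisations. There, the barrier in electronic energy above the separated molecules at B3LYP-D3(BJ)/def2-SVP in the gas phase on path 2, 0.1 kcal/mol, is higher than that on path 1, -2.4 kcal/mol.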